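Two azides meet one alkene, `C/[CH:3]=[CH:9]\OC(F)(F)F`. Its carbon C9 carries the trifluoromethoxy group and its carbon C3 carries a methyl group. The azides are `[N-:6]=[N+:4]=[N:5]c1ccc(F)cc1`, with a 4-fluorophenyl group on N5, and `C[Si](C)(C)[N:5]=[N+:4]=[N-:6]`, with a trimethylsilyl group on N5. Everything else in the two pairs of molecules is alike. For the 4-fluorophenyl member the step is drawn as `Fc1ccc([N:5]=[N+:4]=[N-:6])cc1.C/[CH:3]=[CH:9]\OC(F)(F)F>>C[C@@H:3]1[N:6]=[N:4][N:5](c2ccc(F)cc2)[C@@H:9]1OC(F)(F)F`. N5-C9 forms and N6-C3 forms, so a ring of five atoms closes. The group that varies stands on an atom that gains a bond.

What would one expect from these structures alone? The forecaster reasoned that the alkene would supply electrons and the azide would accept them. It reasoned that the trifluoromethoxy group would weaken that donation, so the azide's quality as acceptor should decide. The forecaster reasoned that the aryl ring would extend the azide's pi system and would carry charge as the new bonds formed. The trimethylsilyl group was expected to make the azide a poorer acceptor for want of a pi system. The forecaster expected the 4-fluorophenyl member to have the lower barrier and guessed a size for the gap.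

Unless the sentence names something else, read every energy as electronic energy at ωB97M-V/def2-TZVP on geometries from B3LYP-D3(BJ)/def2-SVP in the gas phase and every barrier as measured from the separated molecules. On the direction of the effect, the blind forecast that the 4-fluorophenyl member would have the lower barrier holds: the barrier in electronic energy above the separated molecules at ωB97M-V/def2-TZVP//B3LYP-D3(BJ)/def2-SVP in the gas phase for the trimethylsilyl member, 23.6 kcal/mol, is higher than that for the 4-fluorophenyl member, 20.8 kcal/mol. In the calculation, the barrier in electronic energy above the separated molecules at ωB97M-V/def2-TZVP//B3LYP-D3(BJ)/def2-SVP in the gas phase of the 4-fluorophenyl member lies 2.8 kcal/mol below that of the trimethylsilyl member. As for the size of the gap, the blind forecast of 3.0 kcal/mol for the gap by which the 4-fluorophenyl member would lie below the other, both barriers taken in electronic energy above the separated molecules at ωB97M-V/def2-TZVP//B3LYP-D3(BJ)/def2-SVP in the gas phase, came out 0.2 kcal/mol too large, which counts as a hit.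

What does the group on N5 do at the transition state? Bond orders are Wiberg bond orders in the IAO basis and charges are IAO charges, at B3LYP-D3(BJ)/def2-SVP. The transition state is early in both members. Take N5-C9, the new bond at the atom that bears the group. N5-C9 at the transition state of the trimethylsilyl member, 2.09 Å, is shorter than that bond at the transition state of the 4-fluorophenyl member, 2.19 Å.

And the new bond at the other end, N6-C3? The two members are about the same in the N6-C3 distance, the charge on C9 and the charge on C3, all at the transition state.

How do the two new bonds stand inside each member? N5-C9 at the transition state of the trimethylsilyl member, 2.09 Å, and N6-C3, 2.10 Å, are about the same, while N5-C9 at the transition state of the 4-fluorophenyl member, 2.19 Å, is longer than N6-C3, 2.07 Å.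

Which charges sit on the two nitrogens that gain bonds? The charge on N5 at the transition state of the trimethylsilyl member, -0.43 e, is more negative than that at the transition state of the 4-fluorophenyl member, -0.20 e. At N6, the charge on N6 at the transition state of the trimethylsilyl member, -0.20 e, is more negative than that at the transition state of the 4-fluorophenyl member, -0.16 e.

Where does the step end? For the ring products, the reaction energy in electronic energy between the separate, relaxed molecules of the two sides at ωB97M-V/def2-TZVP//B3LYP-D3(BJ)/def2-SVP in the gas phase for the trimethylsilyl member, -29.3 kcal/mol, is higher than that for the 4-fluorophenyl member, -33.1 kcal/mol.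

And the N5-C9 distance at the transition state: does it go along with the barrier in this pair?

In this pair the lower barrier in electronic energy above the separated molecules at ωB97M-V/def2-TZVP//B3LYP-D3(BJ)/def2-SVP in the gas phase goes with the longer N5-C9 distance at the transition state.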